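What happens in this step, and how high is its barrier?

Let us begin with what the forecaster could see, and what not. The forecaster could see the structures and the bonds that change, but it could see no number of the calculation. The step as drawn is `C[C@@H:3]([CH:7]=O)[CH2:2][NH2:8]>>C[CH:3]=[CH2:2].O=[CH:7][NH2:8]`. Read the left side patiently. C3 carries a methyl group, the aldehyde carbon C7 and the methylene carbon C2, and C2 carries the amino nitrogen N8. On the right side stand propene and formamide. So C3-C7 breaks, C2-N8 breaks and N8-C7 forms, while C3-C2 rises to a double bond. The reacting atoms C2, C3, C7 and N8 form a ring of four atoms at the transition state.

From these structures one would expect the nitrogen to swing onto the carbonyl carbon as the molecule splits. The forecaster thought that a four-center process of this kind would be disfavoured by symmetry. It reasoned that the nitrogen lone pair would attack the electrophilic carbonyl carbon and that this would ease the step. It argued that breaking a carbon-carbon bond and a carbon-nitrogen bond in one step with no catalyst would still set the price of the barrier. At the top, the two breaking bonds should be stretched past their usual lengths without being broken. The forecaster expected C2-N8 to be the more intact of the two. It argued that the methyl group on C3 would aid cleavage there and that the change from carbonyl to amide would aid it too. The forecaster reasoned that the bonds lost and the bonds gained would roughly balance, so the transition state should sit near the middle of the path.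

Now to the calculation, one question at a time. The level is ωB97M-V/def2-TZVP//B3LYP-D3(BJ)/def2-SVP in the gas phase and the energies are given in electronic energy, unless something else is named; a barrier is counted from the minimum at the reactant end of the path. How high is the climb? The calculation gives a barrier in electronic energy above the minimum at the reactant end of the path at ωB97M-V/def2-TZVP//B3LYP-D3(BJ)/def2-SVP in the gas phase that comes to 62.5 kcal/mol. The blind forecast of 63.0 kcal/mol for the barrier in electronic energy above the minimum at the reactant end of the path at ωB97M-V/def2-TZVP//B3LYP-D3(BJ)/def2-SVP in the gas phase was 0.5 kcal/mol too high, which counts as a hit. The step as a whole has a reaction energy in electronic energy between the minima at the two ends of the path at ωB97M-V/def2-TZVP//B3LYP-D3(BJ)/def2-SVP in the gas phase that comes to 2.1 kcal/mol.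

Next come the lengths of the two breaking bonds. The path takes the carbon-carbon bond from C3-C7 measuring 1.52 Å at the reactant end of the path to C3-C7 measuring 1.91 Å at the transition state. The forecast of 2.20 Å for C3-C7 was 0.29 Å too long. On the carbon-nitrogen side, the path goes from C2-N8 measuring 1.46 Å at the reactant end of the path to C2-N8 measuring 1.96 Å at the transition state. The forecast of 2.05 Å for C2-N8 was 0.09 Å too long, which counts as a hit. The new bond appears with N8-C7 measuring 1.55 Å and N8-C7 measuring 1.36 Å at the product end of the path.

What motion carries the molecule across the top? The crossing comes with a single imaginary frequency of 671i cm-1. Of the stretching of the three forming and breaking bonds in the imaginary mode, C3-C7 makes up 46%, and of the stretching of the three forming and breaking bonds in the imaginary mode, C2-N8 makes up 49%.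

Now we leave lengths and turn to the electrons. The bond orders are of Wiberg's kind, in the IAO basis and the charges are IAO charges, at B3LYP-D3(BJ)/def2-SVP. The bond order of C3-C7 at the transition state, 0.50, and that of C2-N8, 0.47, are about the same. The new bond has a bond order of 0.83 for N8-C7 at the transition state, and the bond between the two future alkene carbons has a bond order of 1.28 for C3-C2. Looking along each bond in turn, N8-C7 has covered 67% of the way to its product bond order, and C3-C7 has covered 49% of the way to its product bond order. For the carbon-nitrogen bond that breaks, C2-N8 has covered 55% of the way to its product bond order. By this measure, the forecaster's guess that C2-N8 would be more intact than C3-C7 does not hold. At the transition state, N8-C7 is further along than C3-C7. Along the path N8-C7 changes before C3-C7, and along the path the bonds change in one stage. The three forming and breaking bonds have made 57% of their change in bond order on average at the transition state, with a synchronicity of 0.91 at the transition state. As to where this point lies on the path, the blind forecast that the transition state would be central holds: this is a central transition state.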